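`CCO[C:2]1=[CH:3][C@@H:4](c2ccccc2)[S:9](=O)(=O)[CH2:5]1`

C4-S9 and C5-S9 are the bonds to break, and no new bond between separate atoms is to be made: what does the step `CCO[C:2]1=[CH:3][C@@H:4](c2ccccc2)[S:9](=O)(=O)[CH2:5]1>>CCO[C:2](/[CH:3]=[CH:4]/c1ccccc1)=[CH2:5].O=[S:9]=O` do, atom by atom?

As drawn, from left to right, this step is a cheletropic loss of sulfur dioxide from a 3-sulfolene to a diene.

The reactant `CCO[C:2]1=[CH:3][C@@H:4](c2ccccc2)[S:9](=O)(=O)[CH2:5]1` is a five-membered ring of S9, C5, C2, C3 and C4. S9 carries two oxygens, each by a double bond, and is bonded to C4 on one side and to C5 on the other. C2 and C3 share the double bond of the ring; C2 bears the ethoxy group through its oxygen, and C3 bears one hydrogen. C4 is a stereocentre that carries a hydrogen and the phenyl group, and C5 is a methylene group between S9 and C2.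

With the two carbon-sulfur bonds broken, S9 stands apart with its two oxygens as `O=S=O`. The carbons C5, C2, C3 and C4 form the open chain of the diene `[CH2:5]=[C:2](/[CH:3]=[CH:4]/c1ccccc1)OCC`. C3-C4 rises to a double bond, C2-C5 rises to a double bond, and C3-C2 drops to a single bond. C5 is a methylene end in the diene. C4 is no longer a stereocentre: it is an alkene carbon with its hydrogen and the phenyl group. The C3-C4 double bond is drawn trans, with the phenyl group and C2 on opposite sides.

Every barrier here is an electronic energy at B3LYP-D3(BJ)/def2-SVP; the zero of every barrier is the reactant at its lowest located minimum; nothing was optimised in a solvent model: the gas-phase geometries are kept, and the energy in such a model is computed on them as they are.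

For this step a barrier of 15.3 kcal/mol in the gas phase stands beside one of 15.1 kcal/mol in a conductor-like polarizable continuum model of toluene: the change of medium shifts the barrier by -0.2 kcal/mol.

Among the steps counted for the class, 494 in all, the median of the shifts is +0.7 kcal/mol, and +0.1 kcal/mol to +1.2 kcal/mol is the span of eight in ten; this step is one of the counted; it lies below that span.

As for a further step of this class, the estimate of the barrier in the conductor-like model of toluene is the value in the gas phase plus 0.7 kcal/mol; the margin that goes with the estimate is 0.6 kcal/mol, the farthest that the span runs from its median; the margin takes up the spread of the shift: how near a continuum model comes to a real solvent is another matter; with 0.6 kcal/mol of margin on 0.7 kcal/mol, eight cases of ten share the sign of the shift, while its size runs from +0.1 kcal/mol to +1.2 kcal/mol.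

Taking this step as the case, 15.3 kcal/mol plus 0.7 kcal/mol is 16.0 kcal/mol, while the conductor-like model of toluene gives 15.1 kcal/mol; the two lie 0.9 kcal/mol apart, outside the margin; with nothing added the gap would be 0.2 kcal/mol: on this step the rule does worse than leaving the barrier as it is. B3LYP-D3(BJ)/def2-SVP puts this step's gas-phase barrier too low: on the same geometries ωB97M-V/def2-TZVP gives 29.5 kcal/mol.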